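`[H]/N=[C:7]1\[CH2:9]/[C:8](=N/C)[CH:1]1C`

Notes to self on the four-membered ring C1, C7, C9, C8, the atoms in which all the bond changes of this step take place. The starting molecule is `[H]/N=[C:7]1\[CH2:9]/[C:8](=N/C)[CH:1]1C`. Going round the ring as drawn: C1 is joined to C7, C7 to C9, C9 to C8, and C8 back to C1. C7 carries an exocyclic imine nitrogen that bears a hydrogen, C8 carries an exocyclic imine nitrogen that bears a methyl group, C1 has a methyl group and one hydrogen, and C9 is a methylene carbon.

The whole reaction is `[H]/N=[C:7]1\[CH2:9]/[C:8](=N/C)[CH:1]1C>>C[CH:1]=[C:7]=N.CN=[C:8]=[CH2:9]`. Two ring bonds go: C9-C7 breaks and C8-C1 breaks. These two sit opposite each other in the ring, so cutting both leaves two pieces of two ring carbons each. The other two ring bonds stay and change character: C1-C7 rises to a double bond in `CC=C=N`, and C9-C8 rises to a double bond in `C=C=NC`. In each product the former ring carbon that held the imine nitrogen now has a double bond on either side.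

Questions to carry along the path. Do the two breaking bonds change together or one after the other? Where on the path does the transition state lie? How high is the barrier?

Two conventions to fix now. For anything on bond strength, bond orders are Wiberg bond orders in the IAO basis. For the energies, barriers are counted from the minimum at the reactant end of the path; unless something else is named they are given in electronic energy, in the gas phase, at B3LYP-D3(BJ)/def2-SVP.

Start at the reactant end and look at the two bonds that have to break, with their lengths side by side: at 1% of the stretch of the path in which the bonds change the electronic energy at B3LYP-D3(BJ)/def2-SVP in the gas phase is 16.8 kcal/mol above the minimum at the reactant end of the path, with C9-C7 at 1.76 Å (bond order 0.88), C8-C1 at 1.53 Å (0.95).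

Next thing to look at is the sequence of the two cleavages over the whole stretch. In the calculation, along the path C9-C7 changes before C8-C1. To pin that down bond by bond, C9-C7 reaches half of its change at 38% of the stretch of the path in which the bonds change, and C8-C1 reaches half of its change at 73% of that stretch.

Now the saddle point itself. As for its place, the transition state comes at 63% of that stretch. The ring of four reacting atoms is what to keep in view there, with the same two distances as above: at 63% of the stretch of the path in which the bonds change the electronic energy at B3LYP-D3(BJ)/def2-SVP in the gas phase is 62.5 kcal/mol above the minimum at the reactant end of the path, with C9-C7 at 2.72 Å (bond order 0.15), C8-C1 at 1.73 Å (0.66).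

The height of the path's top is a barrier of 62.5 kcal/mol in electronic energy above the minimum at the reactant end of the path at B3LYP-D3(BJ)/def2-SVP in the gas phase. A single-point energy on the same geometries yields a barrier of 70.8 kcal/mol in electronic energy above the minimum at the reactant end of the path at ωB97M-V/def2-TZVP//B3LYP-D3(BJ)/def2-SVP in the gas phase.

Last stop is the product end. What to check there is how much is left of each of the two ring bonds, and where the energy stands: at 98% of the stretch of the path in which the bonds change the electronic energy at B3LYP-D3(BJ)/def2-SVP in the gas phase is 46.6 kcal/mol above the minimum at the reactant end of the path, with C9-C7 at 2.97 Å (bond order 0.01), C8-C1 at 2.35 Å (0.10).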